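`NC(N)(C[CH2:7]O)[C:3](O)=[O:4]>>NC1(N)C[CH:7](O)[C:3]1(O)[OH:4]` In this step, which has come furthest at the transition state: the breaking bond between the hydrogen and the carbinol carbon, the new bond between that hydrogen and the carbonyl oxygen of the acid group, or the new carbon-carbon bond?

The open chain `NC(N)(C[CH2:7]O)[C:3](O)=[O:4]` bears two amino groups on one carbon, a carboxylic acid group and a hydroxyethyl arm; `NC1(N)C[CH:7](O)[C:3]1(O)[OH:4]` is a cyclobutane with a geminal diol. C7-C3 and O4-H7 form, and C7-H7 breaks.

Bond by bond, the Wiberg order (IAO basis, at B3LYP-D3(BJ)/def2-SVP) at the reactant end of the path, then at the transition state, then at the product end: C7-C3 0.00, 0.45, 0.93; O4-H7 0.00, 0.30, 0.85; C7-H7 0.94, 0.23, 0.00; C3-O4 1.81, 1.13, 0.98. Among these bonds, at the transition state C7-H7, which breaks, has gone through 75% of its change in bond order, the most among the bonds that form or break, and O4-H7, which forms, through 35%, the least. C7-H7 joins the hydroxyl-bearing carbon of the arm to one of its hydrogens, and O4-H7 joins that hydrogen to the doubly bonded oxygen of the acid group.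

Atom by atom, the IAO charge, at B3LYP-D3(BJ)/def2-SVP, in e at the reactant end of the path, the transition state, the product end: C7 -0.03, -0.06, 0.08; H7 0.13, 0.36, 0.35; O4 -0.44, -0.63, -0.53; C3 0.50, 0.43, 0.34. O4 is the carbonyl oxygen of the acid group in the chain and a hydroxyl oxygen of the geminal diol in the ring; among the named atoms O4 has become more negative by 0.19 e on the way to the transition state, more than any other. H7 sits on the carbinol carbon in the chain and on oxygen in the ring; on the way to the transition state H7 has become more positive by 0.23 e: the largest such shift among the named atoms. Signs left aside, there is more charge on the named atoms at the transition state than at the reactant end of the path or at the product end. The Wiberg orders of an atom's own changing bonds, summed at the reactant end of the path, then at the transition state, then at the product end: O4 (O4-H7 and C3-O4): 1.81, 1.43, 1.83, with its lowest value at the transition state; H7 (O4-H7 and C7-H7): 0.94, 0.53, 0.85, with its lowest value at the transition state.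

With C7, H7, O4 and C3 in a ring of four atoms at the transition state, the calculation gives an 88.9 kcal/mol barrier in electronic energy above the minimum at the reactant end of the path at ωB97M-V/def2-TZVP//B3LYP-D3(BJ)/def2-SVP in the gas phase.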